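Note to self, groups at the reacting atoms first, in the reaction as drawn: `CC(=O)OC[C:7](=[O:9])[CH2:5][B:2]1OCCCO1>>CC(=O)OC[C:7]([O:9][B:2]1OCCCO1)=[CH2:5]`. As drawn, from left to right, this step is a 1,3-shift of boron from carbon to oxygen in an alpha-boryl ketone. The reactant is a ketone. C7 is the carbonyl carbon and O9 its oxygen. On one side, C7 carries C5; on the other, it carries a methylene whose oxygen belongs to an acetate ester. C5 is a methylene with two hydrogens, and it links C7 to B2. B2 is the boron of a six-membered ring made up of the boron, two oxygens and a three-carbon chain. Both ring oxygens are bonded to B2, and C5 is its third substituent. Read along the chain, the reacting atoms run B2, C5, C7, O9. The product is `[CH2:5]=[C:7](COC(C)=O)[O:9][B:2]1OCCCO1`. The B2-C5 bond breaks and the new B2-O9 bond forms. C5-C7 rises to a double bond, and C7-O9 drops to a single bond. B2 now bears three oxygens, O9 bridges it to C7, and C5 is a terminal methylene. Gas phase, electronic energies, barriers from the reactant at its lowest located minimum; the geometries come from B3LYP-D3(BJ)/def2-SVP. At B3LYP-D3(BJ)/def2-SVP this step's barrier is 34.0 kcal/mol, at ωB97M-V/def2-TZVP 30.6 kcal/mol: a move by -3.4 kcal/mol. The median move among 88 steps of its class computed alike is -1.7 kcal/mol; the middle eight tenths reach from -2.7 kcal/mol to -0.8 kcal/mol: this step lies under the lower end of that span. For a next step computed alike, put the ωB97M-V/def2-TZVP barrier at the B3LYP-D3(BJ)/def2-SVP barrier plus the class's median, allowance 1.0 kcal/mol: of the steps counted, eight of ten or more bear that out. With nothing added this step's barriers at B3LYP-D3(BJ)/def2-SVP and at ωB97M-V/def2-TZVP lie 3.4 kcal/mol apart; the median puts the sum at 32.3 kcal/mol, a distance of 1.7 kcal/mol: outside the allowance. This step is itself among the 88 steps counted.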